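On the left of `CC(C)(C)[C@@H:2]1[O:7][O:4][O:3][C@H:9]1C>>C/[CH:9]=[O+:3]/[O-:4].CC(C)(C)[CH:2]=[O:7]`, C2 carries a tert-butyl group and one hydrogen, and its ring neighbour C9 carries a methyl group and one hydrogen. As drawn, from left to right, this step is a cycloreversion of a primary ozonide to a carbonyl oxide and a carbonyl compound.

The reactant is a five-membered ring of two carbons and three oxygens: C2 is bonded to O7, O7 to O4, O4 to O3, O3 to C9, and C9 back to C2. Two bonds break, C9-C2 and O4-O7, and they lie on opposite sides of the ring, which leaves two separate molecules. Of the three ring oxygens, O7 ends up on the tert-butyl side, and O3 and O4 end up on the methyl side. The fragment holding C2 and O7 is the aldehyde `CC(C)(C)[CH:2]=[O:7]`, in which O7-C2 rises to a double bond. The fragment holding C9, O3 and O4 is the carbonyl oxide `C/[CH:9]=[O+:3]/[O-:4]`, in which C9-O3 rises to a double bond. In that molecule O3, the middle atom of the chain, bears a formal positive charge, and O4, the end atom, bears a formal negative charge.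

Each barrier stands above the reactant at its lowest located minimum; nothing was optimised in a solvent model: the gas-phase geometries are kept, and the energy in such a model is computed on them as they are; every barrier here is an electronic energy at B3LYP-D3(BJ)/def2-SVP. From the gas phase to a conductor-like polarizable continuum model of acetonitrile this step's barrier goes from 17.6 kcal/mol to 14.5 kcal/mol; that makes a shift of -3.1 kcal/mol. Looking at all 32 counted steps of this class, the shift of the barrier has -3.1 kcal/mol as its median and -3.6 kcal/mol to -2.4 kcal/mol as the span of eight in ten; this step is one of the counted; it lies within that span. Should a further step of the class come up, to get the barrier in the conductor-like model of acetonitrile, take 3.1 kcal/mol off the one in the gas phase, plus or minus 0.7 kcal/mol, the farthest that the span runs from its median; such a margin leaves the continuum model's own error aside. For the step at hand, 17.6 kcal/mol less 3.1 kcal/mol gives 14.5 kcal/mol, the very value computed in the conductor-like model of acetonitrile, to the tenth; with nothing taken off the gap would be 3.1 kcal/mol.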